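The bonds to be made and broken, named by their atom labels, can be read off the drawn reaction: `[H]/N=[C:1](/N(C)N)[C:3](=[O:7])[NH:9]O>>[O+:7]#[C-:3].[H]/N=[C:1](/N(C)N)[NH:9]O`. A carbon-nitrogen bond forms, a carbon-carbon bond breaks, a carbon-nitrogen bond breaks and a carbon-oxygen double bond becomes a triple bond: this step and the other members of its class, steps that start from one molecule, taken from a public data set and computed anew, share this pattern of bonds. The sorting looks at the changing bonds and at which of them share an atom, at nothing beyond in the molecule; the members hold up to 10 non-hydrogen atoms.

The reactant `[H]/N=[C:1](\[C:3](=[O:7])[NH:9]O)N(C)N` is one open-chain molecule in which C3-C1 joins two carbon atoms. C1 carries a double bond to an imine nitrogen with its hydrogen, and a single bond to a nitrogen that bears a methyl group and an amino group. C3 is a carbonyl carbon: it holds O7 by a double bond and N9 by a single bond. N9 bears one hydrogen and a hydroxyl group. In this step N9-C1 forms, while C3-C1 and N9-C3 break. Both bonds that break stand at C3, and the bond that forms joins the two atoms that C3 held. At the transition state three of the four labelled atoms form a ring, and the other labelled atom lies outside it. Two products come from the one reactant. One is carbon monoxide, `[C-:3]#[O+:7]`, with C3 and O7 joined by a triple bond, a formal negative charge on C3 and a formal positive charge on O7. The other, `[H]/N=[C:1](\[NH:9]O)N(C)N`, has the new N9-C1 bond: C1 and N9 each now bear the other in place of C3.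

Both barriers count from the minimum at the reactant end of the path, at B3LYP-D3(BJ)/def2-SVP, with geometries and harmonic frequencies of that level, as an ideal gas at 298.15 K and 1 atm; in this class one molecule passes through the saddle point. From electronic to Gibbs free energy a barrier adds three changes: zero-point energy, thermal enthalpy, and entropy times minus the temperature. This step's barrier is 81.1 kcal/mol in electronic energy and 78.8 kcal/mol in free energy: a correction of -2.3 kcal/mol. 61 of this class's steps give a median correction of -2.4 kcal/mol; their middle four fifths span -3.4 kcal/mol to -1.4 kcal/mol; the step told here lies inside that range. The rule to carry over: electronic barrier less 2.4 kcal/mol gives the barrier in free energy, within 1.0 kcal/mol for at least four in five counted steps. Tried on this step: 81.1 kcal/mol with 2.4 kcal/mol taken off comes to 78.7 kcal/mol; the calculation gives 78.8 kcal/mol: 0.1 kcal/mol off, inside the margin.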